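`c1ccc([C:6]2(c3ccccc3)[N:4]=[N:7][CH2:5][S:1]2)cc1`

Student: What happens to this ring when it gives off dinitrogen, how high is the barrier of that step, and what margin do I keep for a further step of the same class?

Tutor: Two phenyl groups sit on C6 in the step as drawn, `c1ccc([C:6]2(c3ccccc3)[N:4]=[N:7][CH2:5][S:1]2)cc1>>c1ccc([C-:6](c2ccccc2)[S+:1]=[CH2:5])cc1.[N:4]#[N:7]`. The step drawn here, read from left to right, is a loss of dinitrogen from a 2,5-dihydro-1,3,4-thiadiazole to a reactive thiocarbonyl ylide, which goes on to a thiirane in the Barton-Kellogg olefination. The reactant has one five-membered ring, made of one sulfur, two nitrogens and two carbons. Going round it, C6 is bonded to N4, N4 is double-bonded to N7, N7 is bonded to C5, C5 to S1, and S1 back to C6. C6 has no hydrogen: its four bonds go to the two phenyl groups, N4 and S1. C5 is a methylene carbon with two hydrogens. S1 and the two nitrogens carry no substituent outside the ring. Two bonds break in this step, C5-N7 and N4-C6, one on each side of the nitrogen pair. That opens the ring and leaves N4 and N7 as a molecule of their own, in which N7-N4 rises to a triple bond. In the other product, `[CH2:5]=[S+:1][C-:6](c1ccccc1)c1ccccc1`, C5-S1 rises to a double bond, S1 bears a formal positive charge, and C6 bears a formal negative charge.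

Measured from the reactant at its lowest located minimum, the two barriers share one level, B3LYP-D3(BJ)/def2-SVP in the gas phase, which also gave geometries and harmonic frequencies; in this class one molecule passes through the saddle point. At absolute zero the vibrations still hold energy, the zero-point energy; its change up to the saddle point corrects the electronic barrier. In electronic energy the barrier is 19.6 kcal/mol, with zero-point energy 17.3 kcal/mol: this step's correction comes to -2.3 kcal/mol. -2.5 kcal/mol is the median correction over 36 of the class's steps, and -2.8 kcal/mol to -2.3 kcal/mol holds four in five of them; the step told here lies at the upper end of that range. Once 2.5 kcal/mol was taken off, the electronic barrier came within the margin, 0.3 kcal/mol, of the barrier with zero-point energy in at least four of five counted steps; estimate a further step likewise. Tried on this step: 19.6 kcal/mol with 2.5 kcal/mol taken off comes to 17.1 kcal/mol; the calculation gives 17.3 kcal/mol: 0.2 kcal/mol off, inside the margin.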